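Every bond, every ring and every substituent stays in place on both sides of this step, and one drawing serves for the start and the end: `COc1cc(C(=O)c2c[n:5][n:6](-[c:1]3[cH:4]c(C)cc[c:9]3[CH3:3])[c:8]2[NH2:7])cc(OC)c1OC`. On the board we put the pyrazole ring at one end of N6-C1 and the aryl ring at the other, and N6-C1 is the moving part. The ketone on the pyrazole and its methoxy-bearing ring ride along, and the aryl ring also carries a methyl group away from the axis. The origin of energies and structures is OrbMol v2 (a neural network potential). Next to the axis, N5 is bare, C8 bears an amino group, C4 bears a hydrogen and C9 bears a methyl group. The step is a rotation about the bond linking two aromatic rings, through the plane. Going through the plane brings C8 past C4 and N5 past C9. A second flat form, C8 beside C9, was left out. We give the blind forecast first, made from the drawing and the motion alone.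

The forecaster began from the flanks of the axis and judged this passage the easier one on offer, as it paired the amino group with the hydrogen and the methyl with the bare nitrogen. It still saw sore spots: H7 pressing on H4, and the H3 methyl hydrogens crowding the lone pair on N5, a mild repulsion softened by a weak attraction and the methyl's free spin. It reasoned that the amino group stayed held in the pyrazole plane by a hydrogen bond from its other hydrogen to the ketone oxygen, with room only to pyramidalise a little. It gave the flat form scant relief from conjugation, reckoning the pyrazole nitrogen a poor donor into the aryl ring, and it allowed some outward splay of the angles at C1 and N6. From this it pictured a minimum twisted well past a simple biaryl yet short of perpendicular. It then built a moderate barrier by adding both contacts and subtracting the conjugation gain.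

What does the calculation give for the geometry? The angle between the two ring planes moves from about 60° through 8° at the saddle point to about 65°. On the twist at the start the forecaster said 68°, which is about 8° too wide. At the transition state the torsion angle C8-N6-C1-C9 comes to 171°. Which contacts do we mark at the top of the path? Where C8 passes C4, H7···H4 closes to 1.79 Å in the transition state, and at the transition state, where N5 meets C9, N5···H3 is down to 2.49 Å. What do the angle and the bond do across the turn? The angle C8-N6-C1 is 127° before the turn, 131° in the transition state and 127° after the turn, and N6-C1 comes to 1.44 Å in the transition state, against 1.42 Å before the turn and 1.42 Å after the turn. We write these beside the sketch and move to the energy column. The potential approximates ωB97M-V in def2-TZVPD. We keep that footnote on the board for the next line. Barriers count from the starting minimum, as gas-phase electronic energy. The molecule makes a climb of 10.9 kcal/mol to the saddle point. One starting conformer lies behind the barrier. The guess of 5.5 kcal/mol for the barrier turned out 5.4 kcal/mol too low. End minus start is 0.4 kcal/mol, too little to call one the lower.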